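What could the forecaster see? It had the drawn structures and the bonds that change. Energies, lengths and charges of any calculation lay beyond its view.

The structures are these: `C[N:5]=[C:9]=[N:10]c1cccc(Cl)c1.C[C:3](=[O:7])[OH:1]>>C/[N:5]=[C:9](/[NH:10]c1cccc(Cl)c1)[O:7][C:3](C)=[O:1]`. As drawn, from left to right, this step is an addition of a carboxylic acid to a carbodiimide over a ring of six, giving the O-acylisourea. Partner A is `C[N:5]=[C:9]=[N:10]c1cccc(Cl)c1`, which bears N5, C9 and N10, and partner B is `C[C:3](=[O:7])[OH:1]`, which bears O1, C3, O7 and H1. C9 stands between N5 and N10 and carries a double bond to each. N5 bears a methyl group, and N10 bears a benzene ring with a chlorine in the meta position. O7 is the carbonyl oxygen of the acid, and O1 is its hydroxyl oxygen, bearing H1. Two bonds form, N10-H1 and C9-O7, and one breaks, O1-H1. C3-O1 rises to a double bond; N10-C9 and O7-C3 each drop to a single bond.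

From these structures the forecaster reasoned that O7 would attack C9 because C9 would be highly electrophilic between two nitrogens. The forecaster reasoned that H1 would pass to N10 within the same ring. The forecaster argued that no charged intermediate would build up, and that this would keep the barrier down. The forecaster judged that the aryl ring would make N10 a little less basic and would raise the barrier only slightly. The forecaster pictured the proton in mid-transfer and still closer to O1 than to N10. The forecaster concluded that the transition state would be central.

What has to be known to test all this? Three distances come first, starting with the bond that breaks.

How far has H1 left O1? The path opens with O1-H1 measuring 1.00 Å at the reactant end of the path, and next comes O1-H1 measuring 1.25 Å at the transition state. The forecast of 1.15 Å for O1-H1 was 0.10 Å too short, which counts as a hit.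

How close has H1 come to N10? The path closes with N10-H1 measuring 1.02 Å at the product end of the path, and the structure in question has N10-H1 measuring 1.23 Å at the transition state. The forecast of 1.35 Å for N10-H1 was 0.12 Å too long.

What of the oxygen approaching C9? The optimised structure has C9-O7 measuring 2.02 Å, and the path closes on C9-O7 measuring 1.42 Å at the product end of the path.

Distances alone leave open how far each bond has come, and answering that takes bond orders. The charges are IAO charges and the bond orders are of Wiberg's kind, in the IAO basis, at B3LYP-D3(BJ)/def2-SVP. The saddle point carries N10-H1 with a bond order of 0.48 at the transition state, O1-H1 with a bond order of 0.38 and C9-O7 with a bond order of 0.28. Around the carboxyl carbon stand C3-O1 with a bond order of 1.41 and O7-C3 with a bond order of 1.47. Around the carbodiimide carbon stand N10-C9 with a bond order of 1.42 and N5-C9 with a bond order of 2.09.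

How far along is each change? N10-H1 has made 52% of its change in bond order, O1-H1 has made 52% of its change in bond order and C9-O7 has made 30% of its change in bond order. Over all three, the three forming and breaking bonds have made 45% of their change in bond order on average. The blind forecast that the transition state would be central holds: this is a central transition state.

Does the path pause anywhere on the way? The path runs in one stage. How do the two bonds to H1 move? Along the path N10-H1 and O1-H1 change together, and at the transition state, N10-H1 and O1-H1 are about equally far along. And the bond at C9? At the transition state, N10-H1 is further along than C9-O7, and at the transition state, C9-O7 is less advanced than O1-H1.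

Energies come next. Barriers are counted from the separated molecules; unless something else is named they are given in electronic energy, in the gas phase, at ωB97M-V/def2-TZVP//B3LYP-D3(BJ)/def2-SVP. What separates the two ends of the step? The step comes out with a reaction energy of -16.2 kcal/mol in electronic energy between the separate, relaxed molecules of the two sides at ωB97M-V/def2-TZVP//B3LYP-D3(BJ)/def2-SVP in the gas phase.

What do the partners spend on reaching this geometry? The electronic distortion energy of partner A at B3LYP-D3(BJ)/def2-SVP in the gas phase, 17.1 kcal/mol, is smaller than that of partner B, 29.2 kcal/mol. What acts between them once they are distorted? The computed answer is an electronic interaction energy of -45.0 kcal/mol between the two distorted partners at the transition state at B3LYP-D3(BJ)/def2-SVP in the gas phase.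

How high is the climb itself? With the saddle point and the minima on both sides kept as optimised at B3LYP-D3(BJ)/def2-SVP, the barrier in electronic energy above the separated molecules in the gas phase comes to 5.4 kcal/mol at M06-2X/6-31G(d), 3.8 kcal/mol at ωB97X-D/def2-SVP and 7.3 kcal/mol at ωB97M-V/def2-TZVP. The blind forecast of 12.0 kcal/mol for the barrier in electronic energy above the separated molecules at ωB97M-V/def2-TZVP//B3LYP-D3(BJ)/def2-SVP in the gas phase was 4.7 kcal/mol too high.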